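Problem. Take the step `O=[CH:3]COC[NH2:9]>>O=[C:3]1COC[NH:9]1.[H][H]`, in which an open-chain amino aldehyde closes to a five-membered ring and gives off a molecule of hydrogen. How high is the barrier, and which of C3-H3 and H9-H3 is further along at the transition state? What follows is electronic energy at B3LYP-D3/TZVP in the gas phase wherever nothing else is named, with each barrier counted from the reactant as the data set optimised it on its own. Bond orders and charges are ours, at B3LYP-D3(BJ)/def2-SVP on the geometries of the RGD1 data set; the energies are that set's own, at B3LYP-D3/TZVP; the set assigned the saddle point to this reaction with a trained classifier, and it reports no path followed from it at a DFT level.

Solution. Read the reactant `O=[CH:3]COC[NH2:9]` as drawn. C3 is the aldehyde carbon and carries H3. N9 is the amine nitrogen at the other terminus of the chain and carries H9. Between them lie a methylene group, an ether oxygen and a second methylene group. In the product `O=[C:3]1COC[NH:9]1` N9 is bonded to C3, so a ring of five atoms closes, and the carbonyl oxygen stays where it was. The second product is `[H][H]`, made of H3 and H9.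

That fixes the bookkeeping. N9-C3 forms and H9-H3 forms. C3-H3 breaks and N9-H9 breaks. The four reacting atoms, C3, H3, H9 and N9, make a ring of four atoms at the transition state.

What does that small ring look like in distances? The calculation gives 1.04 Å for H9-H3 and 1.65 Å for N9-C3 and 1.57 Å for C3-H3 and 1.30 Å for N9-H9 at the transition state.

How far has each of the two bonds in question changed? For the meaning of the terms, charges are IAO charges and bond orders are Wiberg bond orders in the IAO basis, at B3LYP-D3(BJ)/def2-SVP on the data set's geometries. For the bond from the aldehyde carbon to its hydrogen the calculation gives a C3-H3 bond order of 0.35 at the transition state, and for the bond between the two hydrogens an H9-H3 bond order of 0.35. Bond order alone is one thing; what share of its whole change does each represent? As the calculation has it, C3-H3 stands at 61% of its change in bond order, and H9-H3 stands at 35% of its change in bond order. On the comparison asked for: at the transition state, H9-H3 is less advanced than C3-H3.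

Where does the transition state stand between the two sides as a whole? By the calculation, on average the four forming and breaking bonds stand at 51% of their change in bond order at the transition state, and this is a central transition state.

How polar are the two hydrogens that pair up? The calculation gives a charge of -0.17 e on H3 at the transition state and a charge of 0.22 e on H9.

Now the energies. What does the climb cost? The calculation gives a barrier of 68.8 kcal/mol in electronic energy at B3LYP-D3/TZVP in the gas phase (above the reactant as the data set optimised it on its own). What is the balance between the two sides? The calculation gives a 4.7 kcal/mol reaction energy in electronic energy at B3LYP-D3/TZVP in the gas phase (between the molecules of the two sides, each as the data set optimised it on its own). And the way back, from the ring and the hydrogen molecule? There the calculation gives a 64.0 kcal/mol reverse barrier in electronic energy at B3LYP-D3/TZVP in the gas phase (above the separate products, each as the data set optimised it on its own).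

In short: a barrier of 68.8 kcal/mol in electronic energy at B3LYP-D3/TZVP in the gas phase (above the reactant as the data set optimised it on its own); C3-H3 further along than H9-H3 at the transition state.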